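`c1ccc([C:2]#[N+:4][CH2-:8])cc1.Fc1cccc([C:9]#[CH:7])c1`

C2-C9 and C8-C7 are the two bonds to be made, and none has to be broken, in `c1ccc([C:2]#[N+:4][CH2-:8])cc1.Fc1cccc([C:9]#[CH:7])c1>>Fc1cccc([C:9]2=[CH:7][CH2:8][N:4]=[C:2]2c2ccccc2)c1`. The step drawn here, read from left to right, is a 1,3-dipolar cycloaddition of a nitrile ylide to an alkyne.

What does the ylide bring to the step? It is a chain of three heavy atoms: C2, N4 and C8. C2 carries a phenyl ring and is joined to N4 by a triple bond. N4 carries the formal positive charge. C8 is a methylene end with the formal negative charge, joined to N4 by a single bond. The two ends of the chain, C2 and C8, are the atoms that take up the new bonds.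

What does the alkyne bring? Its two carbons, C9 and C7, are joined by a triple bond. C7 is the terminal carbon and bears one hydrogen. C9 bears a phenyl ring with a fluorine in the meta position, and no bond of that ring changes.

Which end meets which? C2, the phenyl-bearing end of the ylide, meets C9, the aryl-bearing carbon of the alkyne, and C2-C9 forms. The methylene end C8 meets the terminal carbon C7, and C8-C7 forms.

What is new in the product? It holds a five-membered ring with one nitrogen atom. C2 and C9 now stand side by side, each with its aryl ring. C8 is a methylene group between N4 and C7, C9-C7 is drawn as a double bond, and the ring keeps one carbon-nitrogen double bond, at C2. No formal charge remains.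

On geometries from B3LYP-D3(BJ)/def2-SVP throughout: electronic energies in the gas phase, with barriers from the separated molecules. 15.4 kcal/mol at B3LYP/def2-SVP, 2.6 kcal/mol at B3LYP-D3(BJ)/def2-SVP: this step's barrier moves by -12.8 kcal/mol between the two. Eight of ten of the 31 steps of its class computed alike show a move between -11.5 kcal/mol and -5.6 kcal/mol, with a median of -6.4 kcal/mol: this step lies under the lower end of that span. The barrier at B3LYP/def2-SVP with the class's median added came within 5.1 kcal/mol of the barrier at B3LYP-D3(BJ)/def2-SVP in eight of ten or more of these steps: allow for as much on a next step of the class. For this step the sum did not come within the allowance: 9.0 kcal/mol, 6.4 kcal/mol from its barrier at B3LYP-D3(BJ)/def2-SVP; with nothing added the two barriers lie 12.8 kcal/mol apart; this step is one of the 31 steps counted.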